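Let us put `C[CH:2]1[CH2:4][C:1](=O)[CH2:3]1` on the board and read it before anything else. It is a ring of four carbons. C1 carries the carbonyl oxygen and is flanked by two methylene groups, C3 and C4. Opposite C1 sits C2, which bears the methyl group and one hydrogen. The products are `C[CH:2]=[CH2:3]` and `O=[C:1]=[CH2:4]`. So the ring must split across two opposite bonds: C2-C4 breaks and C1-C3 breaks. C2-C3 rises to a double bond in the alkene, and C4-C1 rises to a double bond in the cumulated fragment that keeps the oxygen. No new bond forms between atoms that were apart.

What would one expect from the drawing alone? The forecaster reasoned that two carbon-carbon single bonds have to be paid for and that the new double bonds would repay only part of that. It thought the net change should cost energy, so the barrier was expected to be among the demanding ones for a unimolecular step. On the sequence, the forecaster argued that opening C2-C4 would put radical character on C2, which carries the methyl group, and on C4, next to the carbonyl group. The other choice would load an acyl carbon and an unsubstituted primary carbon, which the forecaster judged a worse pair. C2-C4 should therefore go before C1-C3. The forecaster pictured the path in two stages, with a stretching of C2-C4 that would be followed by the rupture of C1-C3. The forecaster also thought that the products should look more like the transition state than the reactant does, so the transition state was expected to be late.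

Now we walk along the path, and we need our conventions on the board. For the energies, the level is B3LYP-D3(BJ)/def2-SVP in the gas phase and the energies are given in electronic energy, unless something else is named; a barrier is counted from the minimum at the reactant end of the path. For the electronic bookkeeping, the charges are IAO charges and the bond orders are of Wiberg's kind, in the IAO basis.

We begin at the reactant end of the stretch and look at the two ring bonds that are to be cut. There, 2% into the stretch of the path in which the bonds change, the electronic energy at B3LYP-D3(BJ)/def2-SVP in the gas phase stands at 16.4 kcal/mol above the minimum at the reactant end of the path; C2-C4 is 1.75 Å long (bond order 0.89), C1-C3 is 1.53 Å long (0.95).

Next we ask where each of the two bonds passes its own midpoint. In the calculation, C2-C4 is half changed at 43% of the stretch of the path in which the bonds change, and C1-C3 is half changed at 66% of that stretch. That brings us to the sequence. The blind forecast that C2-C4 would change before C1-C3 along the path holds: along the path C1-C3 lags behind C2-C4.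

Where does the top of the hill stand among these marks? We find that the transition state comes at 57% of the stretch of the path in which the bonds change. The blind forecast that the transition state would be late does not hold: judged by how far the bond changes have come, the transition state is central.

How high is that top? The path's own level yields a barrier in electronic energy above the minimum at the reactant end of the path at B3LYP-D3(BJ)/def2-SVP in the gas phase that comes to 46.5 kcal/mol. A single-point energy on the same geometries returns a barrier in electronic energy above the minimum at the reactant end of the path at ωB97M-V/def2-TZVP//B3LYP-D3(BJ)/def2-SVP in the gas phase that comes to 51.4 kcal/mol. As for the height, the blind forecast of 58.0 kcal/mol for the barrier in electronic energy above the minimum at the reactant end of the path at B3LYP-D3(BJ)/def2-SVP in the gas phase came out 11.5 kcal/mol too high.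

We go on to the product end of the stretch and look once again at the same two distances, now between the two fragments. At this end, 100% into the stretch of the path in which the bonds change, the electronic energy at B3LYP-D3(BJ)/def2-SVP in the gas phase stands at 32.0 kcal/mol above the minimum at the reactant end of the path; C2-C4 is 2.92 Å long (bond order 0.02), C1-C3 is 2.44 Å long (0.09).

One question remains on the board, the overall form of the path. The blind forecast that the path would run in two stages does not hold: the path has a single stage.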